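Take the two molecules as drawn, and begin with what sits on the atoms that will react. In the azide, `C=CC[N:4]=[N+:2]=[N-:5]`, N4 carries the allyl group, N2 stands in the middle of the three nitrogens with a formal plus charge, and N5 is the free end with a formal minus charge. In its partner, `CS(=O)(=O)[C:7](C)=[CH2:6]`, C7 carries a methyl group and the methylsulfonyl group, and its neighbour C6 is a methylene end.

You can see what is joined to what in the whole reaction: `C=CC[N:4]=[N+:2]=[N-:5].CS(=O)(=O)[C:7](C)=[CH2:6]>>C=CC[N:4]1[N:2]=[N:5][CH2:6][C@:7]1(C)S(C)(=O)=O`. The step drawn here, read from left to right, is a 1,3-dipolar cycloaddition of an azide to an alkene.

Now read the bonds off the drawing. Two bonds form: N4-C7 and N5-C6. N4-N2 drops to a single bond, and C7-C6 drops to a single bond. The product carries a five-membered ring. Its atoms are N4, N2, N5, C6 and C7, and both new bonds lie in that ring. C6 ends up bonded to N5 and C7 to N4, so the carbon with the sulfonyl group sits next to the nitrogen with the allyl group. C7 bears four different neighbours in the product: N4, C6, the methyl group and the sulfonyl group. The allyl group keeps its own double bond as drawn.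

What is open now is where the path takes these atoms, and how high it goes. The path has a single stage. You need two conventions for the numbers. What follows is electronic energy at B3LYP-D3(BJ)/def2-SVP in the gas phase, with each barrier counted from the complex of the two partners, wherever nothing else is named. By bond order is meant the Wiberg bond order in the IAO basis, by charge the IAO charge.

Where do the atoms of N4-C7 and N5-C6 stand near the start of the stretch? In the computed path, 2% of the way along the stretch of the path in which the bonds change, the electronic energy at B3LYP-D3(BJ)/def2-SVP in the gas phase lies 8.2 kcal/mol above the complex of the two partners; N4-C7 measures 2.50 Å (bond order 0.06), N5-C6 measures 2.57 Å (0.07).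

Where does the transition state lie? The transition state comes at 47% of the stretch of the path in which the bonds change.

And how far have the forming bonds come there? Early or late is judged here by the bond orders: on average the two forming bonds have come 39% of their way at the transition state (early under 40%, late over 60%), which makes it early; the place on the way, in per cent of the stretch, is a second measure. Now look again at N4-C7 and N5-C6: 47% of the way along the stretch of the path in which the bonds change, the electronic energy at B3LYP-D3(BJ)/def2-SVP in the gas phase lies 18.7 kcal/mol above the complex of the two partners; N4-C7 measures 2.13 Å (bond order 0.35), N5-C6 measures 2.02 Å (0.44).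

In the calculation, at 47% of that stretch the path is not yet at its end: the energy there lies 38.0 kcal/mol above the minimum at the product end of the path. For the whole step you have a reaction energy of -19.3 kcal/mol at B3LYP-D3(BJ)/def2-SVP in the gas phase, in electronic energy, between the minima at the two ends of the path.

How high is the barrier you have to climb? The path itself has a barrier of 18.7 kcal/mol at B3LYP-D3(BJ)/def2-SVP in the gas phase, in electronic energy, above the complex of the two partners. Beside it stands a barrier of 22.6 kcal/mol at ωB97M-V/def2-TZVP//B3LYP-D3(BJ)/def2-SVP in the gas phase, in electronic energy, above the complex of the two partners.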